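Which bonds have to be made and broken, by atom label, in `CC[C:5](=[O:6])/[CH:1]=[C:4](/C)[O:9][C:8](=O)c1cccnc1>>CC/[C:5]([O:6][C:8](=O)c1cccnc1)=[CH:1]/[C:4](C)=[O:9]`?

As drawn, from left to right, this step is a 1,5-shift of an acyl group between the two oxygens of an enol ester of a 1,3-dicarbonyl compound. O6-C8 is the new bond and O9-C8 is the bond lost, so C8 is the atom that changes partners.

What does the reactant carry at its reacting atoms? Its backbone is the three-carbon stretch C5, C1 and C4. C5 is a ketone carbon: it bears an ethyl group and is double-bonded to O6. C1 carries one hydrogen and is double-bonded to C4. C4 bears a methyl group and O9, and O9 is joined by a single bond to C8.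

What sits on C8? C8 bears a carbonyl oxygen that has no label and a pyridine ring, a six-membered ring of five carbons and one nitrogen. A ring carbon is joined to C8, and one further ring carbon stands between that carbon and the nitrogen.

How is the double bond of the reactant drawn? C5 and O9 stand on the same side of the double bond between C1 and C4, and the methyl group on C4 stands opposite C5.

Which bonds change their order? Four do. C5-C1 rises to a double bond and C4-O9 rises to a double bond, while O6-C5 drops to a single bond and C1-C4 drops to a single bond.

What is new in the product? The ester now stands on O6 at the ethyl end of the backbone, and the ketone stands at the methyl end, with O9 as the carbonyl oxygen on C4. On the new double bond, O6 and C4 stand on the same side.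

The geometries come from B3LYP-D3(BJ)/def2-SVP; the barriers, electronic energies in the gas phase, count from the reactant at its lowest located minimum. This step's barrier is 15.3 kcal/mol at B3LYP/def2-SVP and 15.1 kcal/mol at B3LYP-D3(BJ)/def2-SVP: it moves by -0.2 kcal/mol. The 208 steps of its class computed alike show -0.1 kcal/mol in the median for that change, eight of ten between -1.8 kcal/mol and +0.3 kcal/mol: this step lies inside that span. A small median move, -0.1 kcal/mol: what counts on a next step of this class computed alike is the allowance, 1.7 kcal/mol around the barrier at B3LYP/def2-SVP with the median added: it held in eight of ten or more of these steps. For this step too the sum came within the allowance: 15.2 kcal/mol, 0.1 kcal/mol from its barrier at B3LYP-D3(BJ)/def2-SVP; without the median added the miss is 0.2 kcal/mol; this step is itself among the 208 steps counted.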